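`Fc1c(F)c(F)c([C:6]#[N+:5][S-:7])c(F)c1F.C[C:9]#[C:1]C(F)(F)F>>C[c:9]1[s:7][n:5][c:6](-c2c(F)c(F)c(F)c(F)c2F)[c:1]1C(F)(F)F`

`Fc1c(F)c(F)c([C:6]#[N+:5][S-:7])c(F)c1F.C[C:9]#[C:1]Br>>C[c:9]1[s:7][n:5][c:6](-c2c(F)c(F)c(F)c(F)c2F)[c:1]1Br`

As drawn, from left to right, either reaction is a 1,3-dipolar cycloaddition of a nitrile sulfide to an alkyne.

Both reactions share one molecule: a nitrile sulfide in which the chain C6, N5, S7 carries a pentafluorophenyl ring on C6. It is drawn with a triple bond C6-N5, a positive formal charge on N5 and a negative formal charge on S7. Both partners are alkynes with a triple bond C1-C9 and a methyl group on C9. In both reactions, two new bonds form: C6-C1 joins the carbon end of the nitrile sulfide to the alkyne, and S7-C9 joins its sulfur end to the other alkyne carbon. As drawn, no bond breaks. C6-N5 and C1-C9 remain as bonds of the new ring.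

The one change is the group on C1, an atom that gains a bond in the reaction. The trifluoromethyl member carries a trifluoromethyl group there, attached through its carbon; the bromo member carries a bromine atom. The changed group thus stands directly on a reacting atom, and C9 is its neighbour across the alkyne.

Each product contains a five-membered isothiazole ring. Its atoms run S7, N5, C6, C1, C9, and C9 closes back to S7. The pentafluorophenyl ring stands on C6 and the methyl group on C9. C1 keeps the trifluoromethyl group in the product of the trifluoromethyl member and the bromine atom in the product of the bromo member.

The geometries come from B3LYP-D3(BJ)/def2-SVP for both levels; at 1.0 kcal/mol or less a gap counts as too close to call; both members' barriers are counted from the separated molecules; the kind of energy and the medium stay the same throughout: electronic energy, in the gas phase.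

At M06-2X/def2-TZVP the barrier is 9.8 kcal/mol for the trifluoromethyl member and 13.7 kcal/mol for the bromo member; between the two lies a gap of 3.9 kcal/mol, the trifluoromethyl member being the lower.

For the trifluoromethyl member the barrier at ωB97M-V/def2-TZVP is 7.0 kcal/mol, for the bromo member it is 10.7 kcal/mol; the gap is 3.7 kcal/mol, and the lower barrier is the trifluoromethyl member's.

The change from M06-2X/def2-TZVP to ωB97M-V/def2-TZVP moves the trifluoromethyl member's barrier by -2.8 kcal/mol and the bromo member's by -3.0 kcal/mol: the gap (the bromo member's barrier less the trifluoromethyl member's) goes from +3.9 kcal/mol to +3.7 kcal/mol and so moves by 0.2 kcal/mol.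

Taking the counted pairs of the class together, 363 pairs of 281 reactions, barriers move by 1.9 kcal/mol in the median, gaps by 0.1 kcal/mol, each taken without its sign; in eight of ten pairs the gap moves by 0.4 kcal/mol at most; the order that is called at M06-2X/def2-TZVP, in 131 pairs, stands at ωB97M-V/def2-TZVP in 108, is turned round in none and is too close to call in 23; this pair is among those counted.

Turning to a further pair of the class, what the gap is at M06-2X/def2-TZVP serves as the estimate at ωB97M-V/def2-TZVP, and 0.4 kcal/mol is what eight of ten keep within; a barrier by itself moves by 1.9 kcal/mol in the median, at least twice as far as a gap (0.1 kcal/mol); these numbers leave aside how near either level comes to the truth.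

The gap of this pair moves by 0.2 kcal/mol, which lies within the 0.4 kcal/mol of eight in ten; the order of the two holds, with the trifluoromethyl member the lower at M06-2X/def2-TZVP as at ωB97M-V/def2-TZVP.

How often such an estimate holds was counted on some computed cases of the class; for further cases it may hold less often.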